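Which bonds have to be made and which lose order in the step `O=[C:4]=[CH:9]F.C1COC(C[CH:5]=[O:1])O1>>O=[C:4]1[C@@H:9](F)[C@@H:5](CC2OCCO2)[O:1]1`, and what does its barrier come to in two kinds of calculation? As drawn, from left to right, this step is a [2+2] cycloaddition of a ketene with a carbonyl compound to a beta-lactone. C9-C5 and C4-O1 are the two bonds to be made, and each joins an atom of the ketene to an atom of the aldehyde. C9-C4 drops to a single bond, and C5-O1 drops to a single bond. All atoms of both reactants stand in the product. The ketene `O=[C:4]=[CH:9]F` has as its core a chain of three heavy atoms with two double bonds: the terminal oxygen is double-bonded to C4, and C4 is double-bonded to C9. C4 carries nothing else. C9 carries one fluorine and one hydrogen. The aldehyde `[O:1]=[CH:5]CC1OCCO1` has its carbonyl group at C5, which is double-bonded to O1 and carries one hydrogen and a methylene group. That methylene group links C5 to the acetal carbon of a dioxolane, a five-membered ring of three carbons and two oxygens. The methylene group and the dioxolane ring hold no bond that changes in this step. Neither reactant is drawn with a stereocentre. New in the product `O=[C:4]1[O:1][C@H:5](CC2OCCO2)[C@@H:9]1F` is a four-membered ring of C4, C9, C5 and O1. C4 is now a ring carbonyl carbon bearing O1 and C9. C9 now bears C5 beside its fluorine and hydrogen, and C5 now bears C9 beside O1, its hydrogen and the methylene group. C9 and C5 are drawn as stereocentres with a defined configuration. Counted from the separated molecules: electronic energies, gas phase, geometries from B3LYP-D3(BJ)/def2-SVP throughout. The barrier of this step: 8.6 kcal/mol at B3LYP-D3(BJ)/def2-SVP; 12.0 kcal/mol at B3LYP-D3(BJ)/def2-TZVP; the move, +3.4 kcal/mol. In its class, 357 steps computed alike, the same change comes to +3.0 kcal/mol in the median and to between +2.2 kcal/mol and +4.1 kcal/mol in eight of ten: this step lies inside that span. What to allow for on a next step of this class computed alike: 1.1 kcal/mol around the barrier at B3LYP-D3(BJ)/def2-SVP with the class's median added, as in eight of ten or more of these steps. Held against this step: the sum, 11.6 kcal/mol, lies 0.4 kcal/mol from the barrier at B3LYP-D3(BJ)/def2-TZVP, 12.0 kcal/mol: inside the allowance.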